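Two bonds have to be made between the labelled atoms of `[CH:6]#[N+:9][CH2-:7].CO[C:1](C)=[CH2:2]>>CO[C@@:1]1(C)[CH:6]=[N:9][CH2:7][CH2:2]1`: C6-C1 and C7-C2. The step drawn here, read from left to right, is a 1,3-dipolar cycloaddition of a nitrile ylide to an alkene. The nitrile ylide `[CH:6]#[N+:9][CH2-:7]` supplies three atoms in a row: C6, which carries one hydrogen; N9, with a formal positive charge; and C7, a methylene carbon with a formal negative charge. C6 and N9 share a triple bond in this molecule. The alkene `[CH2:2]=[C:1](C)OC` supplies its two doubly bonded carbons. C1 bears a methoxy group and a methyl group, and C2 is a terminal methylene carbon. The product side holds one molecule, `CO[C@@:1]1(C)[CH:6]=[N:9][CH2:7][CH2:2]1`, a five-membered ring of C1, C6, N9, C7 and C2 with no formal charges. In it, C1-C2 drops to a single bond, and a double bond joins C6 and N9. No bond is broken outright. C1 is a stereocentre in the product, drawn with one configuration. The energies are electronic, in the gas phase; each reaction energy is taken between the separate, relaxed molecules of the two sides; the geometries come from B3LYP-D3(BJ)/def2-SVP and stay the same at both levels. This step's reaction energy reads -62.8 kcal/mol at B3LYP-D3(BJ)/def2-SVP and -58.6 kcal/mol at B3LYP-D3(BJ)/def2-TZVP; the shift is +4.2 kcal/mol. Over 262 counted steps of this class, shifts run from +4.1 kcal/mol to +5.8 kcal/mol in eight cases of ten, with a median of +4.9 kcal/mol; this step is among those counted and lies inside that span. For a further step in this class, its reaction energy at B3LYP-D3(BJ)/def2-SVP plus 4.9 kcal/mol stands for the one at B3LYP-D3(BJ)/def2-TZVP, give or take 0.9 kcal/mol, that span's farthest reach from its median; such a margin covers the move from one level to the other and says nothing of the error left at the second. Worked on this step, -62.8 kcal/mol plus 4.9 kcal/mol makes -57.9 kcal/mol; the calculation at B3LYP-D3(BJ)/def2-TZVP has -58.6 kcal/mol; 0.7 kcal/mol apart, inside the margin. On the same geometries the more reliable ωB97M-V/def2-TZVP gives this step a reaction energy of -69.5 kcal/mol.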